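`C[S@:3](=[O:6])[C@@H:7]1C(=O)CCC[CH2:2]1`

Five bonds change in this step, and their labels are H2-O6, H2-C2, C7-S3, C2-C7 and S3-O6, in the reaction `C[S@:3](=[O:6])[C@@H:7]1C(=O)CCC[CH2:2]1>>C[S:3][OH:6].O=C1CCC[CH:2]=[CH:7]1`.

As drawn, from left to right, this step is a sulfoxide syn elimination.

What is the starting molecule? The reactant `C[S@](=O)[C@H]1CCCCC1=O` is a cyclohexanone, a ring of six carbon atoms, one of which is the ketone carbon. No atom carries a formal charge as drawn, and one molecule stands on the left of the arrow with two on the right.

What sits at the reacting atoms? C7 is a ring carbon bonded to the ketone carbon, to C2, to S3 and to one hydrogen. S3 bears a methyl group and a double bond to O6, and it is joined to the ring through C7. Both C7 and S3 are drawn as stereocentres. C2 is a methylene carbon of the ring, and H2 is one of its two hydrogens. A chain of three further methylene carbons links C2 to the ketone carbon, and no bond in that chain changes.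

How are the atoms connected at the start? O6 and C2 share no bond in the reactant. They are linked through S3 and C7, in the chain O6, S3, C7, C2, and H2 stands on the far end of that chain, on C2.

Which bonds are lost and which are new? H2-C2 breaks and H2-O6 forms. C7-S3 breaks, and the sulfur leaves the ring.

What is new in the products? In `O=C1[CH:7]=[CH:2]CCC1`, C2-C7 rises to a double bond beside the intact ketone group, and C2 and C7 each bear one hydrogen. In `C[S:3][OH:6]`, methanesulfenic acid, S3 bears the methyl group and a single bond to O6, and O6 bears the former H2.

Both barriers count from the reactant at its lowest located minimum, at B3LYP-D3(BJ)/def2-SVP, with geometries and harmonic frequencies of that level, as an ideal gas at 298.15 K and 1 atm; in this class one molecule passes through the saddle point. From electronic to Gibbs free energy a barrier adds three changes: zero-point energy, thermal enthalpy, and entropy times minus the temperature. A correction of -3.8 kcal/mol leads from 18.2 kcal/mol in electronic energy to 14.4 kcal/mol in free energy. One molecule keeps its translation and nearly all its rotation: the entropy term alone comes to -0.1 kcal/mol. Over 66 counted reactions of the class: a median of -4.0 kcal/mol, -4.8 kcal/mol to -3.1 kcal/mol for four in five; here it lies inside that range. What to try on a further reaction of the class: take off 4.0 kcal/mol, allow a margin of 0.9 kcal/mol; at least four cases in five stayed inside that. What the median correction gives here, 14.2 kcal/mol, misses the computed 14.4 kcal/mol by 0.2 kcal/mol: inside the margin.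

How often such an estimate holds was counted on some computed cases of the class; for further cases it may hold less often.

With the geometries unchanged, a better level, ωB97M-V/def2-TZVP, gives this step an electronic barrier of 33.3 kcal/mol.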